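A student asks: what does this azide do in the step drawn below, and what does that cost? At the top of the path, how much of the old bond and of the new bond is present, and how high does that top stand?

Start from the drawing: `CN(C)C(=O)[C:3](=[CH2:8])[CH2:6][N:9]=[N+:4]=[N-:2]>>CN(C)C(=O)[C:3]([CH2:8][N:2]=[N+:4]=[N-:9])=[CH2:6]`. As drawn, from left to right, this step is a [3,3]-sigmatropic shift of an allylic azide (Winstein rearrangement). The molecules on the two sides of this step are the same, though atoms have changed places: the step is degenerate.

On the left, C6 carries N9, and the chain runs on from N9 through N4 to the end atom N2, while C3 is double-bonded to C8. On the right, N2 sits on C8, the chain runs back through N4 to N9, and C3 is double-bonded to C6. So N2-C8 forms and N9-C6 breaks, C3-C8 drops to a single bond and C6-C3 rises to a double bond. The dimethylamide group sits on C3, the middle carbon of the three, and C8 is an unsubstituted methylene end.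

Three questions stand open. How long are the two reacting bonds at the saddle point? How far has each come there? Is there a stopping place on the way?

The saddle point has N2-C8 at 2.06 Å and N9-C6 at 2.10 Å at the transition state. For comparison, the calculation has an N9-C6 distance of 1.48 Å at the reactant end of the path and an N2-C8 distance of 1.48 Å at the product end of the path.

A word on terms: by bond order is meant the Wiberg bond order in the IAO basis, by charge the IAO charge, at B3LYP-D3(BJ)/def2-SVP. In those terms, the structure carries an N2-C8 bond order of 0.40 at the transition state and an N9-C6 bond order of 0.36. Against the two ends of the path, N2-C8 stands at 42% of its change in bond order, and N9-C6 stands at 62% of its change in bond order.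

What of the bonds between the carbons? The three-carbon unit shows a C6-C3 bond order of 1.44 and a C3-C8 bond order of 1.42. The azide chain, drawn with double bonds on both sides, shows an N4-N2 bond order of 1.86 and an N9-N4 bond order of 1.92.

And the atoms that meet, N2 and C8: how does their charge differ between the two points? The calculation starts from N2 with a charge of -0.20 e at the reactant end of the path beside C8 with a charge of -0.28 e. Next comes N2 with a charge of -0.30 e at the transition state beside C8 with a charge of -0.18 e.

Where does this structure lie between reactant and product, and does the path pause anywhere? The two forming and breaking bonds have made 52% of their change in bond order on average, and the saddle point is central. The path has a single stage.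

Now the height. For the climb, energies are given in electronic energy at PBE0-D3(BJ)/def2-TZVP//B3LYP-D3(BJ)/def2-SVP in the gas phase and a barrier is counted from the reactant at its lowest located minimum, unless something else is named. Crossing the saddle point costs a 27.4 kcal/mol barrier above the reactant at its lowest located minimum, in electronic energy at PBE0-D3(BJ)/def2-TZVP//B3LYP-D3(BJ)/def2-SVP in the gas phase.

Where does the step end? The calculation closes it with a reaction energy that comes to 0.3 kcal/mol between the reactant and the product, each at its lowest located minimum, in electronic energy at PBE0-D3(BJ)/def2-TZVP//B3LYP-D3(BJ)/def2-SVP in the gas phase.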